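Student: What does this step build, and how should I read its numbers?

Tutor: Read the groups at the reacting atoms straight off the drawing: `C1C[C:9](=[CH2:3])[C:4]1=[CH2:1].CC[C:5](C)=[S:2]>>CC[C@@:5]1(C)[CH2:1][C:4]2=[C:9](CC2)[CH2:3][S:2]1`. As drawn, from left to right, this step is a hetero-Diels-Alder reaction of a diene with a thiocarbonyl compound. In the diene `[CH2:1]=[C:4]1CC[C:9]1=[CH2:3]`, C1 and C3 are methylene ends, each held by a double bond to a carbon of a four-membered ring, C4 and C9 respectively, and C4 and C9 are neighbours in that ring. In the thiocarbonyl compound `CC[C:5](C)=[S:2]`, the carbon C5 bears a methyl group and an ethyl group and is double-bonded to the sulfur S2. The product `CC[C@@:5]1(C)[CH2:1][C:4]2=[C:9](CC2)[CH2:3][S:2]1` is one molecule with a six-membered ring that holds the sulfur and is fused to the four-membered ring at C4 and C9. Two bonds form: C1-C5 joins the methylene end C1 to the carbon with the methyl and ethyl groups, and C3-S2 joins the other methylene end to the sulfur. C5-S2 drops to a single bond. C1-C4 and C9-C3 each drop to a single bond, and C4-C9 rises to a double bond, shared by both rings of the product. C5 is drawn in the product with a defined configuration. Geometries, harmonic frequencies and energies are all computed at B3LYP-D3(BJ)/def2-SVP in the gas phase; the class is one in which two molecules become one; a reaction energy here is the product side's energy less the reactant side's, taken between the separate, relaxed molecules of the two sides; for the free energies every species is an ideal gas at 1 atm and 298.15 K; the entropy term is minus the temperature times the change of entropy, product side less reactant side, a plus sign for entropy lost. This step's reaction energy: -37.5 kcal/mol in electronic energy, -18.6 kcal/mol in free energy; the correction is +18.9 kcal/mol. +15.7 kcal/mol is the entropy term by itself: two freely moving molecules have become one, which trades translation and rotation for vibration; the rest of the correction, +3.2 kcal/mol, is zero-point energy and thermal enthalpy. Taking every class together, over 30,148 computed steps in which two molecules become one, none larger than 28 non-hydrogen atoms, the median correction is +18.1 kcal/mol, four in five from +16.0 kcal/mol to +19.8 kcal/mol; a step of an unknown class can go by the rule by the count of molecules: add 18.1 kcal/mol to its electronic reaction energy, with a margin of 2.1 kcal/mol. The margin is too narrow for some kinds of joining, though, whose correction is only about 15 kcal/mol. In this class by itself 160 steps are counted: a median correction of +17.9 kcal/mol, with four in five from +16.9 kcal/mol to +18.9 kcal/mol; this step lies at the upper end of that range. The reaction energy in free energy of a further step of this class is estimated as its electronic reaction energy plus 17.9 kcal/mol, the margin being 1.0 kcal/mol, that range's farthest reach from its median, which covers at least four in five of the counted steps; the two margins come from how far the corrections scatter; the error of the level itself is in neither. For this step the count of molecules alone leads to -19.4 kcal/mol, the calculation to -18.6 kcal/mol: a gap of 0.8 kcal/mol, inside the count's margin of 2.1 kcal/mol. By the class's median, -37.5 kcal/mol plus 17.9 kcal/mol, the estimate for this step is -19.6 kcal/mol: a gap of 1.0 kcal/mol to the computed -18.6 kcal/mol, inside the class's margin of 1.0 kcal/mol; on this step the rule by the count of molecules is the closer of the two.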